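`COCC[S:3]C.C[C:9](=[O:4])[O:7][OH:5]`

Start with what you can read off the drawing. S3 sits between a methyl group and a methoxyethyl chain, and it carries no oxygen yet. In the peracid, O5 carries H5 and is bonded to O7; O7 sits on C9, and C9 also carries a methyl group and the carbonyl oxygen O4. Here is the step as drawn: `COCC[S:3]C.C[C:9](=[O:4])[O:7][OH:5]>>COCC[S@:3](C)=[O:5].C[C:9]([OH:4])=[O:7]`. The step drawn here, read from left to right, is an oxidation of a sulfide or thiophene at sulfur by a peracid. Which bonds must change? S3-O5 forms and H5-O4 forms, while O5-H5 breaks and O5-O7 breaks. On the acid side, O7-C9 rises to a double bond and C9-O4 drops to a single bond.

What would you expect from the structures alone? The forecaster pictured S3 as the nucleophile and O5 as the electrophilic oxygen. The forecaster argued that S3 would attack O5 along the axis of O5-O7. It expected H5 to pass to O4 so that the leaving fragment would emerge as the neutral acid. The forecaster judged that the step should be strongly downhill. It inferred from this its value for the barrier above the complex, and it expected an early transition state with S3-O5 still long and O5-O7 only partly stretched. The forecaster expected S3-O5 to shorten first, and it expected O5-O7 to lengthen decisively only once the sulfur was engaged. It reasoned that H5 would move after the transition state. The forecaster concluded that the path would run in two stages, oxygen transfer and then proton relay.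

Now let us walk along the path. The level is B3LYP-D3(BJ)/def2-SVP in the gas phase and the energies are given in electronic energy, unless something else is named; a barrier is counted from the complex of the two partners. The bond orders are of Wiberg's kind, in the IAO basis. Keep your eye on S3-O5 and O5-O7: at 26% of the stretch of the path in which the bonds change the electronic energy at B3LYP-D3(BJ)/def2-SVP in the gas phase is 11.8 kcal/mol above the complex of the two partners, with S3-O5 at 2.28 Å (bond order 0.32), H5-O4 at 1.71 Å (0.12), O5-H5 at 1.00 Å (0.74), O5-O7 at 1.72 Å (0.63).

Where does the transition state lie? The transition state lies at 39% of the stretch of the path in which the bonds change. The blind forecast that the transition state would be early holds: the four forming and breaking bonds have made 27% of their change in bond order at the transition state, on average: by that measure (under 40% early, over 60% late) it is early; where it lies on the way, in per cent of the stretch, is another measure.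

How high is it? In the calculation you find a barrier of 21.1 kcal/mol in electronic energy above the complex of the two partners at ωB97M-V/def2-TZVP//B3LYP-D3(BJ)/def2-SVP in the gas phase. Beside it stands a barrier of 12.7 kcal/mol in electronic energy above the complex of the two partners at B3LYP-D3(BJ)/def2-SVP in the gas phase. The blind forecast of 12.0 kcal/mol for the barrier in electronic energy above the complex of the two partners at B3LYP-D3(BJ)/def2-SVP in the gas phase was 0.7 kcal/mol too low, which counts as a hit.

Do the bonds change together or one after the other? Along the path S3-O5 changes before O5-H5, and along the path O5-H5 lags behind O5-O7. For the two bonds at H5, along the path H5-O4 and O5-H5 change together. The blind forecast that S3-O5 would change before O5-O7 along the path stays open: the calculation does not settle it. As for the shape of the path, the forecast that the path would run in two stages does not hold: the path runs in one stage.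

Now look at O5-H5 and H5-O4: at 77% of the stretch of the path in which the bonds change the electronic energy at B3LYP-D3(BJ)/def2-SVP in the gas phase is 4.2 kcal/mol above the complex of the two partners, with S3-O5 at 1.78 Å (bond order 0.85), H5-O4 at 1.52 Å (0.25), O5-H5 at 1.08 Å (0.61), O5-O7 at 2.19 Å (0.13). The point at 77% of that stretch is not the path's end: its energy stands 46.6 kcal/mol above the minimum at the product end of the path. The calculation gives a reaction energy in electronic energy between the minima at the two ends of the path at B3LYP-D3(BJ)/def2-SVP in the gas phase that comes to -42.4 kcal/mol. Oxidised sulfur needs a larger basis than def2-SVP. This step's reaction energy is better taken from ωB97M-V/def2-TZVP, which on the same geometries gives -52.0 kcal/mol.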